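Student: When the nitrone `CC/[CH:2]=[N+:9](/C)[O-:6]` meets the alkyne `FC(F)(F)C[C:5]#[CH:3]`, which carbon of the triple bond ends up on O6, and what barrier stands on each way there?

Tutor: Let us start from the drawings. In the nitrone, C2 carries an ethyl group and a double bond to N9. N9 carries a methyl group and O6, with a positive formal charge on N9 and a negative one on O6. In the alkyne, C3 is the terminal carbon and bears a hydrogen, while C5 bears a methylene group attached to the trifluoromethyl group. C2 and O6 are the two atoms of the nitrone that bond to the alkyne, so a ring closes through C2, N9, O6 and both alkyne carbons.

There are two ways to join them. One is drawn `CC/[CH:2]=[N+:9](/C)[O-:6].FC(F)(F)C[C:5]#[CH:3]>>CC[C@H:2]1[N:9](C)[O:6][C:5](CC(F)(F)F)=[CH:3]1`: C2-C3 forms, O6-C5 forms, and the carbon bearing the substituent ends up bonded to oxygen. We can call this the substituted carbon at oxygen path. The other is drawn `CC/[CH:2]=[N+:9](/C)[O-:6].FC(F)(F)C[C:5]#[CH:3]>>CC[C@H:2]1[N:9](C)[O:6][CH:3]=[C:5]1CC(F)(F)F`: C2-C5 forms, O6-C3 forms, and that same carbon ends up bonded to C2. This one is the substituted carbon at carbon path. On both, C2-N9 drops to a single bond and C3-C5 drops from a triple to a double bond. At each transition state the reacting atoms form a ring of five atoms.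

Three questions are open. How far have the new bonds come at each transition state? What barrier does each path have? And what sets the two transition states apart?

Take the bonds. Here, bond orders are Wiberg bond orders in the IAO basis, at B3LYP-D3(BJ)/def2-SVP. Follow the path with C3 joined to C2: C2-C3 has covered 34% of the way to its product bond order at the transition state of the substituted carbon at oxygen path, and O6-C5 has covered 27% of the way to its product bond order. Now turn to the path with C5 joined to C2: C2-C5 has covered 32% of the way to its product bond order at the transition state of the substituted carbon at carbon path, and O6-C3 has covered 30% of the way to its product bond order. Put side by side, at the transition state of the substituted carbon at carbon path, C2-C5 and O6-C3 are about equally far along.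

Now for the energies. Please note the convention: what follows is electronic energy at ωB97M-V/def2-TZVP on geometries from B3LYP-D3(BJ)/def2-SVP in the gas phase, with each barrier counted from the separated molecules, wherever nothing else is named. Setting the two transition states against each other, going from the substituted carbon at oxygen path to the substituted carbon at carbon path raises the barrier in electronic energy above the separated molecules at ωB97M-V/def2-TZVP//B3LYP-D3(BJ)/def2-SVP in the gas phase by 2.0 kcal/mol, from 11.5 kcal/mol to 13.5 kcal/mol. The substituted carbon at oxygen path is favoured over the substituted carbon at carbon path, of the paths computed.

What about the two products? The reaction energy in electronic energy between the separate, relaxed molecules of the two sides at ωB97M-V/def2-TZVP//B3LYP-D3(BJ)/def2-SVP in the gas phase on the substituted carbon at oxygen path, -51.3 kcal/mol, and that on the substituted carbon at carbon path, -51.0 kcal/mol, are about the same.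

Let us return to the transition states and ask one thing at a time. How much of the bond change has happened on each path? The mean share of their change in bond order that the two forming bonds have made at the transition state of the substituted carbon at oxygen path, 30%, and that at the transition state of the substituted carbon at carbon path, 31%, are about the same. Where do the two transition states stand along their paths? The transition state is early in both paths. How evenly do the two new bonds grow on each path? The synchronicity at the transition state of the substituted carbon at carbon path, 0.97, is larger than that at the transition state of the substituted carbon at oxygen path, 0.89.

Finally, here is a second pair of barriers to read beside the gap: the barrier in electronic energy above the separated molecules at B3LYP-D3(BJ)/def2-SVP in the gas phase on the substituted carbon at oxygen path, 7.0 kcal/mol, and that on the substituted carbon at carbon path, 8.0 kcal/mol, are about the same.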